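Start with the groups around the reacting atoms in `Fc1ccccc1[C@@H:6]([C:9]#[CH:3])[O:8][CH:1]=[CH2:2]>>Fc1ccccc1[CH:6]=[C:9]=[CH:3][CH2:2][CH:1]=[O:8]`. What sits on C6? As drawn, four different things: a hydrogen, an ortho-fluorophenyl group, the alkyne carbon C9 and the ether oxygen O8. C6 is a stereocentre as drawn. What lies on either side of it? On one side you have a terminal alkyne, with C9 triple-bonded to C3, one hydrogen on C3 and none on C9. On the other side O8 carries a vinyl group: C1, with one hydrogen, is double-bonded to the methylene end C2. The fluorine stands on the aryl ring, on the carbon next to the one joined to C6, and no reacting atom bears it. The step drawn here, read from left to right, is a propargyl Claisen-type [3,3]-sigmatropic rearrangement to an allene.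

Which bonds change, then? Look at the two ends of the chain, C2 and C3: C2-C3 forms. O8-C6 breaks, and C6 keeps its hydrogen and its aryl group. C1-O8 rises to a double bond and C6-C9 rises to a double bond. C2-C1 drops to a single bond, and C9-C3 drops from a triple to a double bond. How many atoms take part? Six: C1, C2, C3, C9, C6 and O8, and at the saddle point they form a ring of six atoms. What is new in `[O:8]=[CH:1][CH2:2][CH:3]=[C:9]=[CH:6]c1ccccc1F`? You now find an aldehyde at C1, its methylene neighbour C2 joined to C3, and an allene running through C3, C9 and C6. C3 bears one hydrogen and the methylene, C6 one hydrogen and the aryl group.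

Gas phase, electronic energies, barriers from the reactant at its lowest located minimum; the geometries come from B3LYP-D3(BJ)/def2-SVP. This step's barrier is 24.4 kcal/mol at B3LYP-D3(BJ)/def2-SVP and 30.4 kcal/mol at ωB97M-V/def2-TZVP: it moves by +6.0 kcal/mol. That move has a median of +4.7 kcal/mol in its class (112 steps computed alike) and runs from +4.0 kcal/mol to +6.5 kcal/mol in eight of ten: this step lies inside that span. For a next step of this class computed alike: add the class's median to the barrier at B3LYP-D3(BJ)/def2-SVP and allow for 1.8 kcal/mol: so near the sum came to the barrier at ωB97M-V/def2-TZVP in eight of ten or more of these steps. For this step too the sum came within the allowance: 29.1 kcal/mol, 1.3 kcal/mol from its barrier at ωB97M-V/def2-TZVP.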